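Look at `C[C@@H:3]1[S:9][CH:1]=[C:4]1[N+](=O)[O-]>>C/[CH:3]=[C:4](\[N+](=O)[O-])[CH:1]=[S:9]`: which bonds among S9, C1, C3 and C4 have to be made, and which broken? The step drawn here, read from left to right, is a four-electron ring opening of a 2H-thiete. You have one bond to break, S9-C3, and none to make between atoms that were apart. What is the reactant? It is a four-membered ring of S9, C1, C4 and C3, with a double bond between C1 and C4. What sits on those atoms? C3 carries a methyl group and one hydrogen and is a stereocentre, C1 carries one hydrogen, and C4 carries the nitro group. And what is new in the open-chain product? S9-C1 rises to a double bond, leaving S9 as a terminal sulfur on C1; C4-C3 rises to a double bond; C1-C4 drops to a single bond. Counted from the reactant at its lowest located minimum: electronic energies, gas phase, geometries from B3LYP-D3(BJ)/def2-SVP throughout. At B3LYP-D3(BJ)/def2-SVP this step's barrier is 20.4 kcal/mol, at ωB97M-V/def2-TZVP 27.2 kcal/mol: a move by +6.8 kcal/mol. In its class 106 steps are computed alike, median move +6.3 kcal/mol; between +5.5 kcal/mol and +7.8 kcal/mol fall eight of ten moves: this step lies inside that span. What carries over to a next step computed alike is the barrier at B3LYP-D3(BJ)/def2-SVP plus the class's median, with an allowance of 1.5 kcal/mol, as an estimate of the barrier at ωB97M-V/def2-TZVP: for eight of ten or more of the counted steps the allowance was enough. Taken as it is, this step's barrier at B3LYP-D3(BJ)/def2-SVP misses the one at ωB97M-V/def2-TZVP by 6.8 kcal/mol; once the median is added the distance is 0.5 kcal/mol (the sum: 26.7 kcal/mol): within the allowance. This step is itself among the 106 steps counted.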